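Student: How high is the barrier of this step, when one saddle point can be quoted as several different numbers?

Tutor: Start from the drawing: `CC[N+:7](=[CH2:8])[O-:1].C[C:6](C)=[CH:4]C(F)(F)F>>CC[N:7]1[CH2:8][C@H:4](C(F)(F)F)[C:6](C)(C)[O:1]1`. In the nitrone, C8 is a bare methylene end, N7 carries an ethyl group and the positive formal charge, and O1 carries the negative one. In the alkene, C6 carries two methyl groups, while C4 carries one hydrogen and the trifluoromethyl group. C8-C4 forms and O1-C6 forms, so a ring of five atoms closes.

As drawn, from left to right, this step is a 1,3-dipolar cycloaddition of a nitrone to an alkene.

The forecaster reasoned that the trifluoromethyl group should lower the alkene's empty orbital and make the pairing of C8 with C4 easier. It expected the two methyl groups on C6 to cost energy in the transition state. The forecaster judged that this cost should offset part of the gain. For the overall step, the forecaster expected the exchange of two pi bonds for two sigma bonds to be strongly downhill. It expected the substituents on C6 and C4 to trim that release. It also expected the unsubstituted nitrone carbon C8 to keep the release large.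

Now for the numbers. From here on, energies are given in electronic energy at ωB97M-V/def2-TZVP//B3LYP-D3(BJ)/def2-SVP in the gas phase and a barrier is counted from the separated molecules, unless something else is named. The path computed for this step runs through the exo saddle point. The calculation finds a 10.8 kcal/mol barrier at ωB97M-V/def2-TZVP//B3LYP-D3(BJ)/def2-SVP in the gas phase, in electronic energy, above the separated molecules. The blind forecast of 16.5 kcal/mol for the barrier in electronic energy above the separated molecules at ωB97M-V/def2-TZVP//B3LYP-D3(BJ)/def2-SVP in the gas phase came out 5.7 kcal/mol too high.

That is only the first of the possible quotations. With zero-point energy included, the saddle point stands at a 12.2 kcal/mol barrier at ωB97M-V/def2-TZVP//B3LYP-D3(BJ)/def2-SVP in the gas phase, in electronic energy with zero-point energy, above the separated molecules. Enthalpy comes next, with an 11.6 kcal/mol barrier at ωB97M-V/def2-TZVP//B3LYP-D3(BJ)/def2-SVP in the gas phase, in enthalpy, above the separated molecules. Going from electronic energy to enthalpy at B3LYP-D3(BJ)/def2-SVP in the gas phase moves the barrier, counted from the separated molecules, by 0.8 kcal/mol: the two values count as about the same.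

The step to free energy is the one to watch. Here the saddle point stands at a 25.9 kcal/mol barrier at ωB97M-V/def2-TZVP//B3LYP-D3(BJ)/def2-SVP in the gas phase, in free energy (harmonic, 1 atm), above the separated molecules. Put as a shift, going from electronic energy to free energy (harmonic, 1 atm) at B3LYP-D3(BJ)/def2-SVP in the gas phase raises the barrier, counted from the separated molecules, by 15.1 kcal/mol.

Grimme's treatment of low modes gives each vibration an entropy between that of a harmonic oscillator and that of a free rotor, closer to the rotor the softer the vibration, while zero-point energy and enthalpy stay harmonic. That treatment yields a 26.2 kcal/mol barrier at ωB97M-V/def2-TZVP//B3LYP-D3(BJ)/def2-SVP in the gas phase, in free energy (low modes after Grimme, 1 atm), above the separated molecules.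

The standard state is the remaining choice. The harmonic treatment then yields a 24.0 kcal/mol barrier at ωB97M-V/def2-TZVP//B3LYP-D3(BJ)/def2-SVP in the gas phase, in free energy (harmonic, 1 M), above the separated molecules. Grimme's treatment then yields a 24.4 kcal/mol barrier at ωB97M-V/def2-TZVP//B3LYP-D3(BJ)/def2-SVP in the gas phase, in free energy (low modes after Grimme, 1 M), above the separated molecules.

Last, consider where the step leads. The path ends with a reaction energy of -29.1 kcal/mol at ωB97M-V/def2-TZVP//B3LYP-D3(BJ)/def2-SVP in the gas phase, in electronic energy, between the minima at the two ends of the path. The same path also carries a reaction energy of -22.8 kcal/mol at B3LYP-D3(BJ)/def2-SVP in the gas phase, in electronic energy, between the minima at the two ends of the path. The full reaction comes to a reaction energy of -37.5 kcal/mol at ωB97M-V/def2-TZVP//B3LYP-D3(BJ)/def2-SVP in the gas phase, in electronic energy, between the separate, relaxed molecules of the two sides. The blind forecast of -27.0 kcal/mol for the reaction energy in electronic energy between the separate, relaxed molecules of the two sides at ωB97M-V/def2-TZVP//B3LYP-D3(BJ)/def2-SVP in the gas phase came out 10.5 kcal/mol too high.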